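The groups at the reacting atoms can be read from the reaction as drawn: `CS[C:9](=[S:1])[O:7][CH2:8][CH2:5]C1CCC1>>CS[C:9]([SH:1])=[O:7].C1CC([CH:5]=[CH2:8])C1`. As drawn, from left to right, this step is a Chugaev elimination.

The reactant `CS[C:9](=[S:1])[O:7][CH2:8][CH2:5]C1CCC1` is a xanthate ester, and its reacting atoms lie along one chain. C9 is the thiocarbonyl carbon: it carries the doubly bonded sulfur S1, the ester oxygen O7 and a methylthio group, and the sulfur and methyl of that group take no part in the bond changes. O7 links C9 to C8. C8 is a methylene carbon with two hydrogens, bonded to O7 and to C5. C5 is also a methylene carbon in the reactant: it bears H5, a second hydrogen and a cyclobutyl group. The ring of that group has four carbons, all saturated, and it is attached through one of them. C8 carries no substituent other than hydrogen, and the cyclobutyl group is the one carbon substituent on C5. H5 thus sits on C5, the carbon next to C8, and the carbon that bears O7 holds none of the reacting hydrogen.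

One molecule gives two. H5 moves from C5 to S1: the H5-S1 bond forms and the H5-C5 bond breaks. C8-O7 breaks as well, and this cuts the chain between the alkyl part and the thiocarbonyl part. Three changes of order go with these. C5-C8 rises to a double bond. O7-C9 rises to a double bond. C9-S1 drops to a single bond. The sulfur that takes up H5 is the atom doubly bonded to C9 in the reactant, and the oxygen that parts from C8 is the atom that ends up doubly bonded to C9.

One product, `CS[C:9](=[O:7])[SH:1]`, keeps the methylthio group on C9, and C9 there carries O7 as its doubly bonded oxygen and S1 as a thiol sulfur bearing the former H5. The other product, `[CH2:8]=[CH:5]C1CCC1`, is vinylcyclobutane: C5 and C8 make up its vinyl group, with the cyclobutyl ring on C5 and C8 as the methylene end. At the saddle point the reacting atoms S1, H5, C5, C8, O7 and C9 form a ring of six atoms.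

Energies are electronic, at B3LYP-D3(BJ)/def2-SVP in the gas phase, counted from the minimum at the reactant end of the path; how far a bond has come means the share made of its change in Wiberg bond order between the path's two ends. This step's barrier is 38.8 kcal/mol and its reaction energy +8.3 kcal/mol. The saddle point in numbers: H5-S1 1.84 Å (bond order 0.30), H5-C5 1.23 Å (bond order 0.59) and C8-O7 2.07 Å (bond order 0.32). At the saddle point the three forming and breaking bonds have come 44% of their way on the mean; its class, 61 steps computed alike, has a median of 45%, with eight of ten from 40% to 51%: this step lies inside that span. These steps split at their median reaction energy, +3.3 kcal/mol: the half with the lower reaction energies has its saddle points at a median of 42%, the other half at 48%: in this class the bonds have come less far at the saddle points of the steps with the lower reaction energies; this step is of the half with the higher reaction energies. The 116 classes computed alike, cut in three by their median reaction energies: in the most downhill third (-107.7 kcal/mol to -31.9 kcal/mol) the classes' saddle points lie at a median of 27%, in the middle third at 40%, in the third at the uphill end (-6.0 kcal/mol to +37.8 kcal/mol) at 51%; this step's class, at +3.3 kcal/mol, is of the last third; for related steps textbooks know this direction, the more downhill the earlier the saddle point, as the Hammond postulate. Eight of ten or more of the steps of this step's class keep within 6 points of its median; allow for as much on a next step of the class; less far the lower that next step's reaction energy.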